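Look at the board with me, and start with the azide of the phenylsulfonyl member: `O=S(=O)(c1ccccc1)[N:3]=[N+:1]=[N-:6]`. Read along its chain of three nitrogens. N3 carries the group, N1 stands in the middle with a positive formal charge, and N6 sits at the open end with a negative formal charge. In this molecule N3 is bonded to a sulfur atom, and that sulfur carries two oxygens and a benzene ring. Now take the partner, `O=C[CH:4]=[CH2:9]`, which is the same in every member. C9 is the methylene end of its carbon-carbon double bond. C4 is the other end, and it is bonded to the carbonyl group. You now have a group sitting directly on a reacting atom in each molecule: the varied group on N3 and the carbonyl group on C4.

What happens when the two molecules meet? Here is the whole reaction: `O=S(=O)(c1ccccc1)[N:3]=[N+:1]=[N-:6].O=C[CH:4]=[CH2:9]>>O=C[C@H:4]1[N:6]=[N:1][N:3](S(=O)(=O)c2ccccc2)[CH2:9]1`. You can see two bonds form, N3-C9 and N6-C4, and a ring of five atoms closes through N3, N1, N6, C4 and C9. N3-N1 drops to a single bond, and C9-C4 drops to a single bond as well. Between N1 and N6 the drawing shows a double bond on both sides. The product keeps the carbonyl group on C4 and the varied group on N3. All of this is shared by the four members.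

So what differs? One place only, the group on N3. Here are the other three azides: `N#Cc1ccc([N:3]=[N+:1]=[N-:6])cc1` for the 4-cyanophenyl member, `[N-:6]=[N+:1]=[N:3]c1ccc(F)cc1` for the 4-fluorophenyl member and `[N-:6]=[N+:1]=[N:3]c1ccc(Cl)cc1` for the 4-chlorophenyl member. In these three, N3 is bonded directly to a carbon of a benzene ring, and the cyano group, the fluorine or the chlorine stands on the ring carbon opposite that one. You can therefore sort the members as drawn into two groups: three with a ring carbon on N3, and one with sulfur on N3. Ring size gives you no second way of sorting them, for the reacting atoms form a ring of five atoms at the transition state of each member.

Two questions are now open. How high is the barrier in each member? And which other quantity changes from member to member alongside it?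

A word on the energies: energies are given in electronic energy at ωB97M-V/def2-TZVP//B3LYP-D3(BJ)/def2-SVP in the gas phase and a barrier is counted from the separated molecules, unless something else is named. How high, then? The calculation places the members in rising order of the barrier in electronic energy above the separated molecules at ωB97M-V/def2-TZVP//B3LYP-D3(BJ)/def2-SVP in the gas phase: the 4-fluorophenyl member, 16.6 kcal/mol, and the 4-chlorophenyl member, 16.8 kcal/mol, and the phenylsulfonyl member, 16.9 kcal/mol, and the 4-cyanophenyl member, 17.2 kcal/mol, about the same. From these values you read a range of 0.6 kcal/mol between the lowest and the highest value of the barrier in electronic energy above the separated molecules at ωB97M-V/def2-TZVP//B3LYP-D3(BJ)/def2-SVP in the gas phase in the series. Beside it stands a range of 1.9 kcal/mol between the lowest and the highest value of the barrier in electronic energy above the separated molecules at B3LYP-D3(BJ)/def2-SVP in the gas phase in the series.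

Let us take the other quantities one at a time. What about the reaction energy, from the separate molecules all the way to the ring? The calculation has a reaction energy for the phenylsulfonyl member of -26.8 kcal/mol in electronic energy between the separate, relaxed molecules of the two sides at ωB97M-V/def2-TZVP//B3LYP-D3(BJ)/def2-SVP in the gas phase. Next to that comes a reaction energy for the 4-cyanophenyl member of -28.6 kcal/mol in electronic energy between the separate, relaxed molecules of the two sides at ωB97M-V/def2-TZVP//B3LYP-D3(BJ)/def2-SVP in the gas phase. Then you have a reaction energy for the 4-fluorophenyl member of -27.7 kcal/mol in electronic energy between the separate, relaxed molecules of the two sides at ωB97M-V/def2-TZVP//B3LYP-D3(BJ)/def2-SVP in the gas phase. The remaining one is a reaction energy for the 4-chlorophenyl member of -28.0 kcal/mol in electronic energy between the separate, relaxed molecules of the two sides at ωB97M-V/def2-TZVP//B3LYP-D3(BJ)/def2-SVP in the gas phase.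

Now go to the transition state itself, and fix one convention: the bond orders are of Wiberg's kind, in the IAO basis and the charges are IAO charges, at B3LYP-D3(BJ)/def2-SVP. Where on the path does it stand? The transition state is early in all four members. And how far have the new bonds come? The two forming bonds have made 37% of their change in bond order on average at the transition state of the phenylsulfonyl member, and the two forming bonds have made 35% of their change in bond order on average at the transition state of the 4-cyanophenyl member. The two forming bonds have made 36% of their change in bond order on average at the transition state of the 4-fluorophenyl member, and the two forming bonds have made 35% of their change in bond order on average at the transition state of the 4-chlorophenyl member.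

How long is one of those new bonds at that point? Take N6-C4. The optimised structures line up in rising order of the length of N6-C4 at the transition state: the 4-chlorophenyl member, 2.25 Å, and the 4-cyanophenyl member, 2.25 Å, and the 4-fluorophenyl member, 2.25 Å, about the same; the phenylsulfonyl member, 2.29 Å.

How evenly do the two new bonds change? You find a synchronicity of 0.83 at the transition state of the phenylsulfonyl member, and beside it a synchronicity of 0.89 at the transition state of the 4-cyanophenyl member. For the aryl pair with a halogen there is a synchronicity of 0.87 at the transition state of the 4-fluorophenyl member, and with it a synchronicity of 0.87 at the transition state of the 4-chlorophenyl member.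

Now return to the atom that carries the varied group. What charge sits on N3? The calculation lines the members up in rising order of the charge on N3 at the transition state: the phenylsulfonyl member, -0.40 e; the 4-fluorophenyl member, -0.15 e, and the 4-chlorophenyl member, -0.14 e, and the 4-cyanophenyl member, -0.14 e, about the same.

And at the other end of the azide chain, what charge sits on N6? You find a charge of -0.11 e on N6 at the transition state of the phenylsulfonyl member, and next to it a charge of -0.12 e on N6 at the transition state of the 4-cyanophenyl member. Beside these stand a charge of -0.13 e on N6 at the transition state of the 4-fluorophenyl member and a charge of -0.13 e on N6 at the transition state of the 4-chlorophenyl member.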